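`CO[C:3]1=[N:6][C@@H:9](c2ccc(Br)cc2)[CH2:5]1`

In the structure as drawn, C3 carries a methoxy group, joined through its oxygen, and C9 carries a para-bromophenyl group and one hydrogen; C5 is a methylene carbon with two hydrogens, and N6 bears no substituent. C9 is the one stereogenic centre of the reactant, `CO[C:3]1=[N:6][C@@H:9](c2ccc(Br)cc2)[CH2:5]1`. The molecule is a four-membered ring of three carbons and one nitrogen, with one double bond in the ring, and the methoxy and para-bromophenyl groups are its two substituents. Within the ring, C3 is joined to N6 by the double bond and to C5 by a single bond, and C9 stands between N6 and C5. The substituted carbons C3 and C9 therefore sit on opposite corners of the ring, with C5 and N6 as the two atoms between them.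

The step opens this ring: `CO[C:3]1=[N:6][C@@H:9](c2ccc(Br)cc2)[CH2:5]1>>CO[C:3](/[N:6]=[CH:9]\c1ccc(Br)cc1)=[CH2:5]`. C5-C9 breaks, and the two atoms that held it become the two ends of an open chain. In the same step C5-C3 rises to a double bond, N6-C9 rises to a double bond, and C3-N6 drops to a single bond. The product, `[CH2:5]=[C:3](/[N:6]=[CH:9]\c1ccc(Br)cc1)OC`, is a chain of four heavy atoms in the order C5, C3, N6, C9, with its two double bonds linked through the nitrogen. No group moves from one atom to another. The methoxy group stays on C3, an inner atom of the chain, and C5 is now an unsubstituted terminal methylene. The para-bromophenyl group stays on C9, which keeps its one hydrogen, stands at the other end of the chain and is no longer a stereogenic centre.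

A card of this reaction's class is counted over 35 reactions that we have computed ourselves, each with a path that joins its two ends; each is, as drawn, a four-electron ring opening of a 1-azetine; all of them are computed here along the path that forms the new stereogenic double bond in the (Z) form, start from a 2-methoxy-1-azetine with a group at position 4, a 2-phenyl-1-azetine with a group at position 4, a 4-methyl-1-azetine with a group at position 2 or a 1-azetine with a group at position 3, and have 11 to 15 non-hydrogen atoms in all. The level is ωB97M-V/def2-TZVP//B3LYP-D3(BJ)/def2-SVP in the gas phase, the energies are electronic, and a barrier counts from the minimum at the reactant end of the path. Eight of ten barriers of the card lie between 37.4 kcal/mol and 43.8 kcal/mol; the median is 41.9 kcal/mol. With each member left out in turn, the median of the others misses its barrier by 1.8 kcal/mol on the mean and comes within two kcal/mol for 69% of them. For this reaction the estimate, the median of the other members, is 41.8 kcal/mol. The calculation gives a barrier of 42.5 kcal/mol. This barrier lies inside the span in which eight of ten of the card's barriers lie. The estimate is 0.7 kcal/mol too low; this miss is smaller than the card's mean error, 1.8 kcal/mol. At the saddle point, for C5-C9 the card's middle eight tenths run from 2.15 Å to 2.23 Å, the card's estimate is 2.16 Å, the calculated length 2.23 Å. As judged by how far its bonds have changed, the saddle point is central.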